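As drawn, a methyl group stands at one end of the reactant and a dioxolane ring at the other: `C[C:1]#[N+:8][N-:3][C:5](C1OCCO1)=[O:4]>>C[c:1]1[n:8][n:3][c:5](C2OCCO2)[o:4]1`. The step drawn here, read from left to right, is a ring closure of an N-acyl nitrile imine to a 1,3,4-oxadiazole.

The methyl group sits on C1, and C1 is joined to N8 by a triple bond. N8 carries a formal plus charge. It is bonded to N3, which carries a formal minus charge. N3 is joined to C5 by a single bond, and C5 is a carbonyl carbon with a double bond to O4. The other group on C5 is the dioxolane ring, attached through the ring carbon that lies between the two ring oxygens. That ring has five members: two oxygens, two methylene groups and this one carbon. None of its bonds is among those that change. Between the methyl group and the dioxolane ring, the reactant therefore holds an open chain of C1, N8, N3 and C5, with O4 hanging from C5. C1 and O4 are the two atoms that join.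

One bond forms, C1-O4, and no bond breaks. C5-O4 drops to a single bond. N3-C5 rises to a double bond. C1-N8 goes from a triple bond to a double bond. What is new in the product is an uncharged five-membered ring of two carbons, two nitrogens and one oxygen, with O4 now bearing both C1 and C5. The methyl group stays on C1 and the dioxolane ring on C5.

Geometries from B3LYP-D3(BJ)/def2-SVP; on them electronic energies in the gas phase, barriers from the reactant at its lowest located minimum. This step's barrier reads 8.4 kcal/mol at B3LYP/def2-SVP and 7.3 kcal/mol at B3LYP-D3(BJ)/def2-SVP, a move by -1.1 kcal/mol. That move has a median of -1.1 kcal/mol in its class (97 steps computed alike) and runs from -1.2 kcal/mol to -0.8 kcal/mol in eight of ten: this step lies inside that span. For a next step of this class computed alike: add the class's median to the barrier at B3LYP/def2-SVP and allow for 0.3 kcal/mol: in eight of ten or more of these steps the sum lay that near the barrier at B3LYP-D3(BJ)/def2-SVP. On this step itself 8.4 kcal/mol with the median added gives 7.3 kcal/mol, 0.0 kcal/mol from the 7.3 kcal/mol at B3LYP-D3(BJ)/def2-SVP: within that allowance; without the median added the miss is 1.1 kcal/mol; this step is one of the 97 steps counted.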